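The forecaster saw the structures, the bonds that change, the level and the medium, and it was told what to estimate; it saw no energy, no length and no charge of the calculation. The step as drawn is `O=[C:7]1[CH:9]=[C:1](Cl)[C@@H:4]1C(F)F>>O=[C:7]=[CH:9]/[C:1](Cl)=[CH:4]\C(F)F`. As drawn, from left to right, this step is an electrocyclic ring opening of a cyclobutenone to a vinylketene. The reactant is a four-membered ring bearing a carbonyl oxygen, a chlorine and a difluoromethyl group. In the labels, C7 carries the oxygen, C1 the chlorine and C4 the difluoromethyl group. C7-C4 breaks. C7-C9 rises to a double bond, which leaves C7 as the central carbon of the ketene. C1-C4 rises to a double bond, and C9-C1 drops to a single bond. The chlorine and the difluoromethyl group stay on their carbons.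

From these structures alone, the forecaster reasoned that the barrier should depend mainly on how well the breaking C7-C4 bond could overlap with the developing pi system as C4 rotates. The carbonyl at C7 was thought to lower the barrier relative to a ring without it, because the forming ketene carbon should stabilize the partially broken bond. The chlorine on C1 should stabilize the delocalized transition state through its lone pairs and polarization, and it was thought to take something off the barrier. The difluoromethyl group on C4 was expected neither to raise the barrier strongly nor to lower it strongly. The forecaster inferred a value for the barrier from these effects. The forecaster pictured the twist at C4 as only partly developed at the transition state and guessed a stretched C7-C4 separation to go with it. The forecaster judged that transition state central, since the C7-C4 bond should be broken to a middling degree and the new pi bonds should be only partly formed.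

Energies are given in electronic energy at ωB97M-V/def2-TZVP//B3LYP-D3(BJ)/def2-SVP in the gas phase, unless something else is named, and a barrier is counted from the minimum at the reactant end of the path. For this ring opening the calculation gives a barrier of 27.6 kcal/mol in electronic energy above the minimum at the reactant end of the path at ωB97M-V/def2-TZVP//B3LYP-D3(BJ)/def2-SVP in the gas phase. The blind forecast of 26.0 kcal/mol for the barrier in electronic energy above the minimum at the reactant end of the path at ωB97M-V/def2-TZVP//B3LYP-D3(BJ)/def2-SVP in the gas phase was 1.6 kcal/mol too low, which counts as a hit. The step as a whole comes with a 0.5 kcal/mol reaction energy in electronic energy between the minima at the two ends of the path at ωB97M-V/def2-TZVP//B3LYP-D3(BJ)/def2-SVP in the gas phase. The path runs in one stage, and its saddle point has a single imaginary frequency of 461i cm-1.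

The breaking bond comes next, with C7-C4 measuring 1.58 Å at the reactant end of the path and C7-C4 measuring 2.19 Å at the transition state. The forecast of 2.10 Å for C7-C4 was 0.09 Å too short, which counts as a hit. Bond orders are Wiberg bond orders in the IAO basis and charges are IAO charges, at B3LYP-D3(BJ)/def2-SVP. The path starts with C7 with a charge of 0.38 e at the reactant end of the path and C4 with a charge of -0.20 e. It passes through C7 with a charge of 0.43 e at the transition state and C4 with a charge of -0.30 e. The optimised saddle point has a C7-C4 bond order of 0.35, beside a C7-C9 bond order of 1.33 and a C1-C4 bond order of 1.31. The fourth changing bond stands at a C9-C1 bond order of 1.40. C7-C4 has covered 64% of the way to its product bond order. As for the position of the saddle point along the path, the blind forecast that the transition state would be central does not hold: the transition state is late.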